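Notes to self on this one. The forecaster could see the structures, the bonds that change, the level, the medium and what was asked. It could see no number from the calculation: no barrier, no length, no orbital energy.

The step as drawn: `C[N:3]=[N+:5]=[N-:1].COC(OC)[C:9]#[C:2]C>>COC(OC)[c:9]1[n:3](C)[n:5][n:1][c:2]1C`. The step drawn here, read from left to right, is a 1,3-dipolar cycloaddition of an azide to an alkyne. Partner A is `C[N:3]=[N+:5]=[N-:1]`, which bears N1, N3 and N5, and partner B is `C[C:2]#[C:9]C(OC)OC`, which bears C2 and C9.

Reading the drawing: N3 carries a methyl group, N5 sits in the middle of the nitrogen chain, and N1 is its free end. C9 carries the dimethoxymethyl group and C2 carries a methyl group. Two bonds form, N3-C9 and N1-C2, and they close a five-membered ring of three nitrogens and two carbons. Both methoxy groups stay on their carbon, and that carbon ends up attached to the ring at C9.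

The forecaster reasoned that neither group on the alkyne conjugated with the triple bond, so the electronic bias should be weak. It reasoned that the acetal oxygens would pull only through the bonds, so the empty orbital of the alkyne should sit only slightly lower. The forecaster thought the two partners lacked a strong donor and acceptor pairing, so the barrier should resemble that of an unactivated alkyl azide and dialkyl alkyne. It expected the acetal-bearing carbon to push that barrier up a little. The forecaster reasoned that N3 with its methyl group would have to reach C9 with its acetal, so N3-C9 should be the longer forming bond at the transition state. It expected N1-C2 to join the less encumbered ends and to be the shorter one. The forecaster concluded that both forming bonds would still be long and that the alkyne would have bent only partly, and it judged the transition state to be central.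

Now the calculation. The saddle point has a single imaginary frequency of 379i cm-1, and the path has a single stage. At the transition state the reacting atoms form a ring of five atoms: N1, N5, N3, C9 and C2.

Start with the lengths, on the side of the methyl-bearing nitrogen, where the optimised structure has N3-C9 at 2.21 Å at the transition state. The forecast of 2.26 Å for N3-C9 came out 0.05 Å too long, which counts as a hit. Across the other gap stands N1-C2 at 2.18 Å. The forecast of 2.15 Å for N1-C2 came out 0.03 Å too short, which counts as a hit. For scale, the same two bonds come to N3-C9 at 1.36 Å at the product end of the path and N1-C2 at 1.37 Å. Of the stretching of the two forming bonds in the imaginary mode, N1-C2 makes up 68%.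

Then the bonds themselves. For these and for the charges, the bond orders are of Wiberg's kind, in the IAO basis and the charges are IAO charges, at B3LYP-D3(BJ)/def2-SVP. The two forming bonds carry a bond order of 0.26 for N3-C9 at the transition state and a bond order of 0.29 for N1-C2. The bonds already present in the partners show a bond order of 1.48 for N3-N5, a bond order of 2.10 for N5-N1 and a bond order of 2.48 for C9-C2. N3-C9 stands at 21% of its change in bond order, and N1-C2 stands at 22% of its change in bond order. On average the two forming bonds stand at 21% of their change in bond order, and the pair has a synchronicity of 0.98 at the transition state. At the transition state, N1-C2 and N3-C9 are about equally far along. On the look of the saddle point, the blind forecast that the transition state would be central does not hold: the transition state is early.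

Charges next, at the two ends of one forming bond. On the nitrogen side the calculation has N3 with a charge of -0.28 e at the reactant end of the path, next to N3 with a charge of -0.20 e at the transition state. On the carbon side stands C9 with a charge of -0.10 e at the reactant end of the path, next to C9 with a charge of -0.07 e at the transition state. Turning to the frontier orbitals, the gap from the HOMO of partner A to the LUMO of partner B at B3LYP-D3(BJ)/def2-SVP, 8.0 eV, is larger than the gap from the HOMO of partner B to the LUMO of partner A at B3LYP-D3(BJ)/def2-SVP, 6.3 eV.

Now the energies. The level is ωB97M-V/def2-TZVP//B3LYP-D3(BJ)/def2-SVP in the gas phase, the energies are given in electronic energy with zero-point energy and a barrier is counted from the complex of the two partners, unless something else is named. Distortion comes in here: the electronic distortion energy of partner B at B3LYP-D3(BJ)/def2-SVP in the gas phase, 7.9 kcal/mol, is smaller than that of partner A, 18.1 kcal/mol. The 18.1 kcal/mol of electronic energy to distort partner A, the 7.9 kcal/mol of electronic energy to distort partner B and the electronic interaction energy of -16.0 kcal/mol between them add up to the barrier of 10.0 kcal/mol in electronic energy above the separated molecules at B3LYP-D3(BJ)/def2-SVP in the gas phase. Over the whole step there is a -68.3 kcal/mol reaction energy at ωB97M-V/def2-TZVP//B3LYP-D3(BJ)/def2-SVP in the gas phase, in electronic energy with zero-point energy, between the minima at the two ends of the path. The climb itself comes out as a barrier of 22.8 kcal/mol at ωB97M-V/def2-TZVP//B3LYP-D3(BJ)/def2-SVP in the gas phase, in electronic energy with zero-point energy, above the complex of the two partners. The blind forecast of 26.0 kcal/mol for the barrier in electronic energy with zero-point energy above the complex of the two partners at ωB97M-V/def2-TZVP//B3LYP-D3(BJ)/def2-SVP in the gas phase came out 3.2 kcal/mol too high.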